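`COC(=O)[c:3]1[cH:7]cc[c:1]([O:5][CH2:2][CH:10]=[CH2:11])[cH:4]1`

Two bonds carry the step: C4-C11 forms and O5-C2 breaks. In the reactant `COC(=O)[c:3]1[cH:7]cc[c:1]([O:5][CH2:2][CH:10]=[CH2:11])[cH:4]1` the allyl chain C2, C10, C11 hangs on the ring through the ether oxygen O5, which is bonded to ring carbon C1. C4 is the ring carbon between C1 and C3, and C3 bears the methyl ester group. The terminal methylene carbon C11 is joined to C4, while the oxygen releases C2, so the allyl group ends up attached through its other end. The remaining changes can be read off the product `COC(=O)[C:3]1=[CH:7]C=C[C:1](=[O:5])[C@H:4]1[CH2:11][CH:10]=[CH2:2]`. C1-O5 rises to a double bond and becomes a ketone carbonyl. C2-C10 rises to a double bond, and C10-C11 drops to a single bond. C4 now carries four single bonds, and the six-membered carbocycle is left as a cyclohexadienone with the ester still on C3.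

At the saddle point the atoms C4, C1, O5, C2, C10 and C11 form a six-membered ring in a boat shape. One bond that changes, C7-C3, lies outside this ring.

How high is the barrier of this step, what does the product cost against the reactant, and how do both numbers depend on the level at which they are evaluated? All stationary points were optimised once, and the other levels are single points on those structures. As a convention, energies are given in electronic energy at B3LYP-D3(BJ)/def2-SVP in the gas phase, unless something else is named, and a barrier is counted from the reactant at its lowest located minimum. For the climb to the saddle point the calculation finds a 36.6 kcal/mol barrier in electronic energy above the reactant at its lowest located minimum at B3LYP-D3(BJ)/def2-SVP in the gas phase. The product side comes with a reaction energy of 10.8 kcal/mol in electronic energy between the separate, relaxed molecules of the two sides at B3LYP-D3(BJ)/def2-SVP in the gas phase.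

Three single-point evaluations come next. The saddle point then stands at a 38.9 kcal/mol barrier in electronic energy above the reactant at its lowest located minimum at B3LYP/6-31G(d)//B3LYP-D3(BJ)/def2-SVP in the gas phase. Measured against the geometry's own level, in electronic energy in the gas phase, the change from B3LYP-D3(BJ)/def2-SVP to B3LYP/6-31G(d)//B3LYP-D3(BJ)/def2-SVP raises the barrier, counted from the reactant at its lowest located minimum, by 2.3 kcal/mol. The two sides are separated by a reaction energy of 12.8 kcal/mol in electronic energy between the separate, relaxed molecules of the two sides at B3LYP/6-31G(d)//B3LYP-D3(BJ)/def2-SVP in the gas phase.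

The third level yields a 40.3 kcal/mol barrier in electronic energy above the reactant at its lowest located minimum at PBE0-D3(BJ)/def2-SVP//B3LYP-D3(BJ)/def2-SVP in the gas phase. Here, in electronic energy in the gas phase, the change from B3LYP-D3(BJ)/def2-SVP to PBE0-D3(BJ)/def2-SVP//B3LYP-D3(BJ)/def2-SVP raises the barrier, counted from the reactant at its lowest located minimum, by 3.7 kcal/mol. Its product side shows a reaction energy of 10.7 kcal/mol in electronic energy between the separate, relaxed molecules of the two sides at PBE0-D3(BJ)/def2-SVP//B3LYP-D3(BJ)/def2-SVP in the gas phase.

The fourth level returns a 45.1 kcal/mol barrier in electronic energy above the reactant at its lowest located minimum at ωB97X-D/def2-SVP//B3LYP-D3(BJ)/def2-SVP in the gas phase and a reaction energy of 9.7 kcal/mol in electronic energy between the separate, relaxed molecules of the two sides at ωB97X-D/def2-SVP//B3LYP-D3(BJ)/def2-SVP in the gas phase. For this last comparison, in electronic energy in the gas phase, the change from B3LYP-D3(BJ)/def2-SVP to ωB97X-D/def2-SVP//B3LYP-D3(BJ)/def2-SVP raises the barrier, counted from the reactant at its lowest located minimum, by 8.4 kcal/mol.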